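`N(c1c(=O)n2ccsc2[n:4]c1)C(c1ccccc1C)=O.[CH3:2][Br:3]`

N4-C2 and C2-Br3 are the two bonds at stake in `N(c1c(=O)n2ccsc2[n:4]c1)C(c1ccccc1C)=O.[CH3:2][Br:3]>>c1(NC(=O)c2c(C)cccc2)c[n+:4](c2sccn2c1=O)[CH3:2].[Br-:3]`. N4-C2 forms and C2-Br3 breaks. C2 is the methyl carbon of the bromomethane. N4 is a ring nitrogen of the substrate, bonded to a ring carbon that bears hydrogen and to the ring-fusion carbon that also carries sulfur.

As drawn, the step is an SN2 attack on an alkyl halide by the ring nitrogen of a pyridine-type heteroarene.

In the product N4 carries the methyl group and a formal positive charge, and Br3 stands alone as bromide with a formal negative charge. The amide group and the methylated benzene ring are the same on both sides of the arrow.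

How high is the saddle point of this step? And is that height one number, or several?

For a first number, energies are gas-phase electronic energy, measured from the separate molecules, unless said otherwise. Both energies and geometries stem from a neural network potential, OrbMol v2. This step has a barrier of 32.3 kcal/mol in electronic energy above the isolated molecules. The barrier comes from a single initial conformer.

What becomes of that number when the kind of energy changes? The next kind here is free energy, with the low modes treated after Grimme. In that treatment the entropy of each vibration lies between that of a harmonic oscillator and that of a free rotor, the softer the vibration the closer to the rotor, while zero-point energy and enthalpy stay harmonic. The barrier from the separated molecules grows by 11.6 kcal/mol once free energy (low modes after Grimme, at 298 K and 1 atm) is used instead of electronic energy. The step then has a barrier of 43.9 kcal/mol in free energy above the isolated molecules.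

Which zero stands under these numbers? Two molecules enter the step, so the count can begin with the two apart or with the two lying together as a pair. For the pair, the step has a barrier of 34.6 kcal/mol in electronic energy above the complex of both partners. From the complex of both partners the electronic barrier is 2.3 kcal/mol higher than from the isolated molecules. The companion number for the pair is a barrier of 37.0 kcal/mol in free energy above the complex of both partners. The potential imitates ωB97M-V in def2-TZVPD.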